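How far does the barrier of this step depend on the calculation behind it, and what do I allow for on a next step like it?

Start with what is drawn: `CC[C+]([CH:7]=[CH2:2])[C:4](Cl)=[CH2:8]>>CCC1=[C:4](Cl)[CH2:8][CH2:2][CH+:7]1`. The step drawn here, read from left to right, is a 4 pi electrocyclic ring closure of a pentadienyl cation.

Now look at the groups on and next to the reacting atoms. In `[CH2:2]=[CH:7][C+](CC)[C:4](=[CH2:8])Cl` the formal positive charge stands on an unlabelled carbon that bears no hydrogen. This central carbon has three substituents: an ethyl group, a vinyl arm made of C7 and C2, and a chlorine-bearing alkene arm made of C4 and C8. C7 is bonded to the central carbon and bears one hydrogen, and C2 is the methylene end of its arm, double-bonded to C7. C4 is also bonded to the central carbon and bears the chlorine atom, and C8 is the methylene end of the second arm, double-bonded to C4. Read along the carbon chain, the order is C2, C7, the central carbon, C4, C8, with a methylene group at each end. The ethyl group stands on the middle carbon of that chain, and the chlorine stands on C4, next to the middle carbon.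

The two methylene ends are the atoms that join. C2-C8 forms as the new bond. C2-C7 drops to a single bond, and C4-C8 drops to a single bond.

What is new in `CCC1=[C:4](Cl)[CH2:8][CH2:2][CH+:7]1` is a five-membered carbon ring. As drawn, a double bond now links the ethyl-bearing carbon to C4, which keeps its chlorine, and the formal positive charge stands on C7, which keeps its one hydrogen.

On geometries from B3LYP-D3(BJ)/def2-SVP throughout: electronic energies in the gas phase, with barriers from the reactant at its lowest located minimum. Between M06-2X/def2-TZVP and ωB97M-V/def2-TZVP this step's barrier moves by -0.6 kcal/mol: from 5.6 kcal/mol to 5.0 kcal/mol. Among the 188 steps of its class computed alike the median move is -1.2 kcal/mol; between -1.7 kcal/mol and -0.8 kcal/mol lie eight of ten: this step lies over the upper end of that span. For a next step of this class computed alike: add the class's median to the barrier at M06-2X/def2-TZVP and allow for 0.5 kcal/mol: in eight of ten or more of these steps the sum lay that near the barrier at ωB97M-V/def2-TZVP. For this step the sum is 4.4 kcal/mol and the barrier at ωB97M-V/def2-TZVP 5.0 kcal/mol: 0.6 kcal/mol apart, outside the allowance; with nothing added the two barriers lie 0.6 kcal/mol apart; this step is itself among the 188 steps counted.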